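Take the ring of atoms in which the bonds change: at the saddle point of this step it has six members, and you can trace them in the labelled reaction `[H]/[N:5]=[C:7](\N)[CH2:2][CH:6](N=C)[CH3:1]>>C=N[CH:6]=[CH2:1].N[C:7]([NH2:5])=[CH2:2]`. The steps classed with this one are steps that start from one molecule, taken from a public data set and computed anew; they share one pattern of bonds with it: a hydrogen-nitrogen bond forms, a carbon-carbon bond breaks, a carbon-hydrogen bond breaks, two carbon-carbon single bonds become double bonds and a carbon-nitrogen double bond becomes a single bond. Membership goes by the changing bonds and by which of them share an atom, not by what else the molecule bears; the largest member has 9 non-hydrogen atoms.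

Which atoms make up that ring at the saddle point? Go round it once: H1, N5, C7, C2, C6, C1, and back to H1. What do you have at the start? One molecule, `[H]/[N:5]=[C:7](\N)[CH2:2][CH:6]([CH3:1])N=C`. In it, C7 carries a double bond to N5, an amino group and the methylene carbon C2. N5 bears one hydrogen. C6 bears one hydrogen, the methyl carbon C1 and a nitrogen that is double-bonded to a methylene end. What becomes of H1? H1-C1 breaks and N5-H1 forms, and N5 now bears two hydrogens. C2-C6 breaks as well, and the one molecule becomes two. One of them is `[CH2:1]=[CH:6]N=C`. There C6-C1 rises to a double bond, with C1 now a methylene end. The other is `[CH2:2]=[C:7](N)[NH2:5]`. There C7-C2 rises to a double bond and C7-N5 drops to a single bond, and C7 now bears two amino groups.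

The two barriers told here count from the minimum at the reactant end of the path; in this class one molecule passes through the saddle point; all at B3LYP-D3(BJ)/def2-SVP in the gas phase, the geometries and harmonic frequencies too. The zero-point energy is the vibrational energy left at absolute zero; the saddle point's share less the starting point's is added to the electronic barrier. A correction of -4.7 kcal/mol leads from this step's barrier of 56.1 kcal/mol in electronic energy to 51.4 kcal/mol with zero-point energy. Among 33 steps of this class the correction runs from -5.4 kcal/mol to -3.7 kcal/mol in four cases of five, with -4.7 kcal/mol as its median; the step told here lies inside that range. An estimate for a further step of the class: its electronic barrier with 4.7 kcal/mol taken off, give or take 1.0 kcal/mol; at least four counted steps in five bear that out. Checked on this step itself: 51.4 kcal/mol from the rule, 51.4 kcal/mol from the calculation, a distance of 0.0 kcal/mol, inside the margin.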